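Notes to self on the ring closure of `CC(C)(C)O[C:7](/[CH:9]=[CH:4]\[CH:6]=[CH2:5])=[CH2:3]` to `CC(C)(C)O[C:7]1=[CH:9][CH:4]=[CH:6][CH2:5][CH2:3]1`.

What the drawing shows. Six carbons make up the reacting chain, running C3, C7, C9, C4, C6, C5. Both ends, C3 and C5, are methylene carbons. C7 is the one substituted position: it carries the oxygen of the tert-butoxy group. C9, C4 and C6 each bear one hydrogen. The middle double bond C4-C9 is drawn cis, so the two arms of the chain lie on the same side of it. In the product the ring has six members, and the oxygen still sits on C7.

The bookkeeping of bonds. C5-C3 forms, and it is the only new bond. C5-C6 drops to a single bond. C4-C9 drops to a single bond. C7-C3 drops to a single bond. C6-C4 rises to a double bond. C9-C7 rises to a double bond. Nothing breaks outright.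

What one would expect with only the structures in hand. The forecaster reasoned that the cis middle bond would let the two ends meet without any isomerisation. It reasoned that all six carbons would stay engaged in a single event, so the path should run in one go with no hidden stop along the way. On the height of the barrier, the forecaster argued that the alkoxy group is a donor on a carbon that takes no part in the new bond. Its influence on the closure was therefore expected to be indirect, and the barrier should come out close to that of the unsubstituted triene or slightly under it. On position, the forecaster thought that the ends would need a good deal of rotation before the top, so the top should sit in the middle of the bond changes.

Conventions before any numbers: what follows is electronic energy at B3LYP-D3(BJ)/def2-SVP in the gas phase wherever nothing else is named, with each barrier counted from the minimum at the reactant end of the path. Also, by bond order is meant the Wiberg bond order in the IAO basis.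

Now along the path, watching the gap between the two methylene ends. On the way up, at 24% of the stretch of the path in which the bonds change the electronic energy at B3LYP-D3(BJ)/def2-SVP in the gas phase is 15.2 kcal/mol above the minimum at the reactant end of the path, with C5-C3 at 2.52 Å (bond order 0.17).

Where is the top? The climb comes out as a 20.1 kcal/mol barrier in electronic energy above the minimum at the reactant end of the path at B3LYP-D3(BJ)/def2-SVP in the gas phase. Single points on the same geometries give a 23.4 kcal/mol barrier in electronic energy above the minimum at the reactant end of the path at ωB97M-V/def2-TZVP//B3LYP-D3(BJ)/def2-SVP in the gas phase. About the height: the blind forecast of 28.0 kcal/mol for the barrier in electronic energy above the minimum at the reactant end of the path at B3LYP-D3(BJ)/def2-SVP in the gas phase was 7.9 kcal/mol too high.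

In terms of location, the transition state lies at 46% of the stretch of the path in which the bonds change. The blind forecast that the transition state would be central holds: judged by how far the bond changes have come, the transition state is central.

Next thing to look at is the same pair of atoms just beyond the top: at 51% of the stretch of the path in which the bonds change the electronic energy at B3LYP-D3(BJ)/def2-SVP in the gas phase is 19.8 kcal/mol above the minimum at the reactant end of the path, with C5-C3 at 2.20 Å (bond order 0.51). For the new bond itself, C5-C3 reaches half of its change at 52% of the stretch of the path in which the bonds change.

Last item, the shape of the path as a whole. The blind forecast that the path would run in one stage holds: along the path the bonds change in one stage.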